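In `CCO[C:3](=[CH2:1])/[CH:7]=[CH:4]\[CH3:9]` the ethoxy group sits on C3, which also carries the terminal methylene C1. C3 is joined to C7, C7 is double-bonded to C4, and C4 bears the methyl carbon C9 with the hydrogen H9. The product `CCO/[C:3]([CH3:1])=[CH:7]/[CH:4]=[CH2:9]` has the former H9 on C1.

Which bonds must change to get there? H9-C9 breaks and H9-C1 forms. C9-C4 rises to a double bond and C7-C3 rises to a double bond. C4-C7 drops to a single bond and C3-C1 drops to a single bond. All of this belongs to the same step, with a single saddle point between the two dienes.

How high is that saddle point, and what does the answer depend on? A convention is needed before any value: what follows is electronic energy at ωB97M-V/def2-TZVP on geometries from B3LYP-D3(BJ)/def2-SVP in the gas phase wherever nothing else is named, with each barrier counted from the reactant at its lowest located minimum. For the hydrogen shift the calculation gives a barrier in electronic energy above the reactant at its lowest located minimum at ωB97M-V/def2-TZVP//B3LYP-D3(BJ)/def2-SVP in the gas phase that comes to 40.1 kcal/mol.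

What does the zero-point energy do to this value? Its inclusion leads to a barrier in electronic energy with zero-point energy above the reactant at its lowest located minimum at ωB97M-V/def2-TZVP//B3LYP-D3(BJ)/def2-SVP in the gas phase that comes to 37.5 kcal/mol.

And the thermal terms? With them the step has a barrier in enthalpy above the reactant at its lowest located minimum at ωB97M-V/def2-TZVP//B3LYP-D3(BJ)/def2-SVP in the gas phase that comes to 36.7 kcal/mol.

What is left once the free energy is taken? The same saddle point then stands at a barrier in free energy (harmonic, 1 atm) above the reactant at its lowest located minimum at ωB97M-V/def2-TZVP//B3LYP-D3(BJ)/def2-SVP in the gas phase that comes to 38.8 kcal/mol.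

Does the handling of the low modes matter? The computed answer is that going from electronic energy to free energy (low modes after Grimme, 1 atm) at B3LYP-D3(BJ)/def2-SVP in the gas phase lowers the barrier, counted from the reactant at its lowest located minimum, by 1.5 kcal/mol.

Does the standard state matter? The standard state of a free energy for dissolved species is a fixed reference concentration of every species, in place of the fixed reference pressure used for a gas. For this step, in which a single molecule becomes a single molecule, going from electronic energy to free energy (harmonic, 1 M) at B3LYP-D3(BJ)/def2-SVP in the gas phase lowers the barrier, counted from the reactant at its lowest located minimum, by 1.3 kcal/mol.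

What do other levels make of the same geometries? Side by side, keeping the structures of the saddle point and of the minima on both sides as B3LYP-D3(BJ)/def2-SVP gave them, the barrier in electronic energy above the reactant at its lowest located minimum in the gas phase is 36.6 kcal/mol at B3LYP-D3(BJ)/def2-SVP, 39.1 kcal/mol at B3LYP/6-31G(d), 39.7 kcal/mol at M06-2X/6-31G(d), 40.2 kcal/mol at M06-2X/def2-TZVP and 40.1 kcal/mol at ωB97M-V/def2-TZVP.

How do these stand against the level that supplied the geometries? For the first of the alternatives, in electronic energy in the gas phase, the change from B3LYP-D3(BJ)/def2-SVP to B3LYP/6-31G(d)//B3LYP-D3(BJ)/def2-SVP raises the barrier, counted from the reactant at its lowest located minimum, by 2.5 kcal/mol. With the other functional, in electronic energy in the gas phase, the change from B3LYP-D3(BJ)/def2-SVP to M06-2X/6-31G(d)//B3LYP-D3(BJ)/def2-SVP raises the barrier, counted from the reactant at its lowest located minimum, by 3.1 kcal/mol, and in electronic energy in the gas phase, the change from B3LYP-D3(BJ)/def2-SVP to M06-2X/def2-TZVP//B3LYP-D3(BJ)/def2-SVP raises the barrier, counted from the reactant at its lowest located minimum, by 3.5 kcal/mol.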